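Which bonds have to be made, and which lost, when the two molecules on the left of `O=[N+]([O-])c1ccc([N:3]=[N+:2]=[N-:5])cc1.CS(=O)(=O)[C:6]#[N:1]>>CS(=O)(=O)[c:6]1[n:3](-c2ccc([N+](=O)[O-])cc2)[n:2][n:5][n:1]1` become the one molecule on the right? Two bonds form, N3-C6 and N5-N1, and none breaks. As drawn, from left to right, this step is a 1,3-dipolar cycloaddition of an organic azide to a cyano group.

One molecule on the left is para-nitrophenyl azide. Its benzene ring carries a nitro group and, opposite that group, a chain of three nitrogen atoms. N3 is bonded to the ring carbon and double-bonded to N2, which bears a formal positive charge. N5 is the end atom of the chain and bears a formal negative charge. The other molecule is methanesulfonyl cyanide. In it, C6 is triple-bonded to N1 and singly bonded to a sulfur atom, which also carries two oxygen atoms and a methyl group. N1 is the end atom of the cyano group and has no other partner.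

The right side holds one molecule, built on a five-membered ring of four nitrogen atoms and one carbon atom. N3-C6 joins the nitrogen that bears the benzene ring to the cyano carbon, and N5-N1 joins the two end atoms. C6-N1 drops to a double bond as drawn. N3 and C6 are now neighbours and bear the para-nitrophenyl group and the methanesulfonyl group. N2, N5 and N1 bear no substituent, and the formal charges on N2 and N5 are absent from the drawn ring.

Both levels are run on one set of geometries, from B3LYP-D3(BJ)/def2-SVP; the energies are electronic, in the gas phase; by reaction energy is meant the difference between the separate, relaxed molecules of the two sides. This step's reaction energy reads -32.4 kcal/mol at M06-2X/def2-TZVP and -35.6 kcal/mol at ωB97M-V/def2-TZVP; the shift is -3.2 kcal/mol. For this class (31 counted steps), the median shift is -3.2 kcal/mol and eight of ten fall between -4.2 kcal/mol and -2.4 kcal/mol; among those counted, this step lies inside that span. Given a further step of the class, its reaction energy at M06-2X/def2-TZVP less 3.2 kcal/mol stands for the one at ωB97M-V/def2-TZVP; 1.0 kcal/mol is the margin, that span's farthest reach from its median; such a margin covers the move from one level to the other and says nothing of the error left at the second. Worked on this step, -32.4 kcal/mol less 3.2 kcal/mol makes -35.6 kcal/mol: the value at ωB97M-V/def2-TZVP, to the tenth; the rule aside, 3.2 kcal/mol separates the value at M06-2X/def2-TZVP from the value at ωB97M-V/def2-TZVP.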